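Student: What changes, bond by bond, in `C[C:9](=[CH2:4])[CH-:1][N+:8](C#N)=[CH2:6]>>C[C:9]1=[CH:1][N:8](C#N)[CH2:6][CH2:4]1`?

Tutor: Start with the groups around the reacting atoms. In the reactant, N8 carries a cyano group and a formal positive charge, C1 next to it carries one hydrogen and a formal negative charge, and C9 carries a methyl group. The step drawn here, read from left to right, is a 1,5-electrocyclisation of a C-vinyl azomethine ylide. The two ends of the chain are the methylene carbons C4 and C6: C4 is double-bonded to C9, and C6 is double-bonded to N8. The new bond C6-C4 forms between them. N8-C6 drops to a single bond, C9-C4 drops to a single bond, and C1-C9 rises to a double bond. The product `C[C:9]1=[CH:1][N:8](C#N)[CH2:6][CH2:4]1` is a neutral five-membered ring of C9, C1, N8, C6 and C4.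

Every structure stays as optimised in the gas phase; a solvent model changes the energy alone; as its zero a barrier has the reactant at its lowest located minimum; barriers are told in electronic energy, at B3LYP-D3(BJ)/def2-SVP. The barrier of this step is 4.3 kcal/mol in a conductor-like polarizable continuum model of acetonitrile, 3.7 kcal/mol in the SMD (solvation model based on density) continuum model of acetonitrile: a change of -0.6 kcal/mol. Taking the 169 counted steps of the class together, the median shift of the barrier is -0.5 kcal/mol; eight of ten lie between -0.6 kcal/mol and -0.3 kcal/mol; this step belongs to those counted and lies at the lower edge of that span. For a further step that belongs to this class, its barrier in the conductor-like model of acetonitrile less 0.5 kcal/mol stands for the one in the SMD model of acetonitrile; the margin that goes with the estimate is 0.2 kcal/mol (so far does the span reach from its median); the margin is on the shift alone, not on how true either model is. With this step's own numbers the rule reads 4.3 kcal/mol less 0.5 kcal/mol, or 3.8 kcal/mol, and the calculation in the SMD model of acetonitrile has 3.7 kcal/mol; the gap, 0.1 kcal/mol, lies inside the margin; the barrier in the conductor-like model of acetonitrile, left as it is, lies 0.6 kcal/mol from the value computed in the SMD model of acetonitrile.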